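`CC(C)/[CH:4]=[S+:8]/[O-:6].C[C:2](C1CC1)=[CH2:1]>>CC(C)[C@H:4]1[S:8][O:6][C@:2](C)(C2CC2)[CH2:1]1`

`CC(C)/[CH:4]=[S+:8]/[O-:6].C[C:2](C(F)(F)F)=[CH2:1]>>CC(C)[C@@H:4]1[S:8][O:6][C@@:2](C)(C(F)(F)F)[CH2:1]1`

Taken from left to right as drawn, the one reaction is a 1,3-dipolar cycloaddition of a sulfine (a thiocarbonyl oxide) to an alkene and so is the other.

Both left-hand sides hold the same sulfine, `CC(C)/[CH:4]=[S+:8]/[O-:6]`, whose C4 carries an isopropyl group and is doubly bonded to S8, with O6 on S8; S8 bears the positive formal charge and O6 the negative one. In both, the alkene has a methylene end, C1, doubly bonded to C2, and C2 carries a methyl group. The left-hand side of the cyclopropyl member pairs the sulfine with `[CH2:1]=[C:2](C)C1CC1`, that of the trifluoromethyl member with `[CH2:1]=[C:2](C)C(F)(F)F`. The right-hand side of each member is one molecule, `CC(C)[C@@H:4]1[CH2:1][C@@:2](C)(C2CC2)[O:6][S:8]1` for the cyclopropyl member and `CC(C)[C@H:4]1[CH2:1][C@:2](C)(C(F)(F)F)[O:6][S:8]1` for the trifluoromethyl member, with a ring of five atoms: C4, S8, O6, C2 and C1. In both reactions two bonds form, C4-C1 and O6-C2. The C4-S8 double bond drops to a single bond, the C1-C2 double bond drops to a single bond, and the formal charges on S8 and O6 are gone. The one group that is changed is the group on C2 beside the methyl group: a cyclopropyl group in the cyclopropyl member, a trifluoromethyl group in the trifluoromethyl member. On both sides it sits directly on C2, an atom whose bonds change, and on the right-hand side C2 is the ring carbon joined to O6.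

Right-hand side less left-hand side, taken between the separate, relaxed molecules of the two sides: that is either member's reaction energy; a difference of 1.0 kcal/mol or less is too close to call; above that, the lower reaction energy is the more negative or less positive one; neither the level nor the medium changes: each number is a reaction energy at B3LYP-D3(BJ)/def2-SVP in the gas phase; reactants and products keep the structures optimised at B3LYP-D3(BJ)/def2-SVP, where their harmonic frequencies are computed as well; a molecule's zero-point-corrected energy takes in, beside the electronic energy, the energy that its harmonic vibrations keep at absolute zero. The cyclopropyl member has a reaction energy of -47.2 kcal/mol in electronic energy, the trifluoromethyl member one of -46.0 kcal/mol, so that the cyclopropyl member lies 1.2 kcal/mol lower. In the zero-point-corrected energy the cyclopropyl member shows a reaction energy of -42.8 kcal/mol, the trifluoromethyl member one of -41.8 kcal/mol: a difference of 1.0 kcal/mol, too close to call. The difference, the trifluoromethyl member's reaction energy less the cyclopropyl member's, is what a formal exchange would cost or give: the trifluoromethyl member's reaction forwards together with the cyclopropyl member's backwards. From electronic energy to the zero-point-corrected energy, +4.4 kcal/mol is the shift of the cyclopropyl member's reaction energy and +4.2 kcal/mol that of the trifluoromethyl member's; the difference between the two changes by 0.2 kcal/mol, from +1.2 kcal/mol to +1.0 kcal/mol. In this class, where 480 pairs of 376 reactions are counted, a reaction energy shifts by 4.8 kcal/mol in the median, a difference by 0.2 kcal/mol (sizes only); eight in ten differences change by 0.4 kcal/mol at most; for the 374 pairs that can be ranked in electronic energy, the ranking in the zero-point-corrected energy is the same in 360, reversed in none and too close to call in 14; this pair is part of that count. In the case of one more pair from this class, no correction is applied: the difference in electronic energy is taken over in the zero-point-corrected energy, and eight times out of ten that misses by 0.4 kcal/mol or less; in 360 of the 374 ranked pairs the lower member stays the same; single reaction energies are shifted at least twice as much, 4.8 kcal/mol against 0.2 kcal/mol in the median; the accuracy of the harmonic treatment is not what these counts test. This pair's own difference changes by 0.2 kcal/mol between the two settings, within the rule's 0.4 kcal/mol; and a ranking is possible in electronic energy (the cyclopropyl member lower) but not in the zero-point-corrected energy.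

How often such an estimate holds was counted on some computed cases of the class; for further cases it may hold less often.

A basis as small as def2-SVP describes oxidised sulfur poorly. With the geometries unchanged, a better level, ωB97M-V/def2-TZVP, gives electronic reaction energies of -38.6 kcal/mol for the cyclopropyl member and -37.8 kcal/mol for the trifluoromethyl member.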